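On seeing `CC[S@@:4]([CH2:7][CH3:2])=[N:1]S(=O)(=O)c1ccc(F)cc1>>[CH2:2]=[CH2:7].CC[S:4][NH:1]S(=O)(=O)c1ccc(F)cc1`, the forecaster thought of N1 as the internal base of the step. S4 carries two ethyl groups and a double bond to N1, and N1 carries a sulfonyl group that leads on to a fluorinated benzene ring. In the drawing, H2-N1 forms, while H2-C2 and C7-S4 break, N1-S4 drops to a single bond, and C2-C7 rises to a double bond.

The step drawn here, read from left to right, is a syn elimination of a sulfilimine over five centres, the nitrogen taking the beta hydrogen, giving an alkene and a sulfenamide.

The forecaster reasoned that the sulfonyl group would make N1 a weaker base, and that taking H2 would be somewhat harder for that reason. The forecaster thought that H2 would be not especially acidic, with nothing on C2 to help it. Against that, the forecaster argued that a weak, polarised link at sulfur should ease the departure of C7. The ring of reacting atoms was expected to have a comfortable geometry. The forecaster judged that these effects would balance out into one figure for the barrier.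

The forecaster assumed that all the bond changes would advance together in a step that would cost some energy overall. A transition state roughly midway should follow from that, with H2 shared between C2 and N1. The forecaster guessed a length for each of these two contacts, and H2-N1 was expected to be still longer than its final value.

A word on the energies comes first: unless something else is named, an energy here is an electronic energy at ωB97M-V/def2-TZVP on geometries from B3LYP-D3(BJ)/def2-SVP in the gas phase and a barrier is counted from the reactant at its lowest located minimum. The climb comes out as a 34.8 kcal/mol barrier at ωB97M-V/def2-TZVP//B3LYP-D3(BJ)/def2-SVP in the gas phase, in electronic energy, above the reactant at its lowest located minimum. The blind forecast of 31.0 kcal/mol for the barrier in electronic energy above the reactant at its lowest located minimum at ωB97M-V/def2-TZVP//B3LYP-D3(BJ)/def2-SVP in the gas phase proved 3.8 kcal/mol too low. Across the whole step, the calculation puts a 7.3 kcal/mol reaction energy at ωB97M-V/def2-TZVP//B3LYP-D3(BJ)/def2-SVP in the gas phase, in electronic energy, between the separate, relaxed molecules of the two sides.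

Now the atoms around the moving hydrogen. The path opens with H2-C2 at 1.10 Å at the reactant end of the path, and the saddle point has H2-C2 at 1.30 Å at the transition state. The forecast of 1.38 Å for H2-C2 proved 0.08 Å too long, which counts as a hit. On the nitrogen side, the path closes with H2-N1 at 1.02 Å at the product end of the path, and the optimised saddle structure has H2-N1 at 1.41 Å at the transition state. The forecast of 1.33 Å for H2-N1 proved 0.08 Å too short, which counts as a hit. At sulfur, the path opens with C7-S4 at 1.83 Å at the reactant end of the path and reaches C7-S4 at 2.41 Å at the transition state. The four reacting heavy and light atoms also lie in a line of sight that the calculation states as an angle H2-C2-C7-S4 of -3° at the transition state.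

How far has each bond come at the transition state? The bond orders are of Wiberg's kind, in the IAO basis and the charges are IAO charges, at B3LYP-D3(BJ)/def2-SVP. The saddle structure shows an H2-N1 bond order of 0.37 at the transition state, an H2-C2 bond order of 0.52 and a C7-S4 bond order of 0.43. Between the two carbons stands a C2-C7 bond order of 1.38. The bond order of H2-C2 at the transition state, 0.52, is larger than that of C7-S4, 0.43.

The charges belong here too. The path opens with S4 with a charge of 0.86 e at the reactant end of the path and reaches S4 with a charge of 0.49 e at the transition state. On the base, the path opens with N1 with a charge of -0.99 e at the reactant end of the path and reaches N1 with a charge of -0.82 e at the transition state.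

H2-N1 has made 42% of its change in bond order, and H2-C2 has made 46% of its change in bond order. C7-S4 has made 54% of its change in bond order. At the transition state, H2-C2 and H2-N1 are about equally far along, and along the path H2-C2 and H2-N1 change together. Along the path the bonds change in one stage. The three forming and breaking bonds have made 47% of their change in bond order on average at the transition state, with a synchronicity of 0.93 at the transition state. The blind forecast that the transition state would be central holds: this is a central transition state.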